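Let us start with what the forecaster has in front of it: the two structures, the bonds that change, the level, the medium and the question, and not a single number of the calculation. It has no distance, no energy and no orbital to look at. We write the step across the board: `c1ccc([N+:6](=[CH2:1])[O-:9])cc1.Fc1cc(F)cc([C:4]#[CH:2])c1>>Fc1cc(F)cc([C:4]2=[CH:2][O:9][N:6](c3ccccc3)[CH2:1]2)c1`.

The step drawn here, read from left to right, is a 1,3-dipolar cycloaddition of a nitrone to an alkyne.

Partner A is `[CH2:1]=[N+:6]([O-:9])c1ccccc1`, which bears C1, N6 and O9, and partner B is `[CH:2]#[C:4]c1cc(F)cc(F)c1`, which bears C2 and C4.

Take the drawing slowly. C1 is a methylene end, double-bonded to N6. N6 carries the phenyl ring and a formal positive charge, and O9 on N6 carries a formal negative charge. On the other side C4 bears the difluorophenyl ring, and C2 is the terminal alkyne carbon with its hydrogen. Two bonds form, C1-C4 and O9-C2, and these close a ring of five atoms: C1, N6, O9, C2 and C4. C1-N6 drops to a single bond. C4-C2 is drawn triple on the left and double on the right.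

The forecaster reasoned that a triple bond should be stiffer than a double bond and a less willing partner for a nitrone. It expected a climb somewhat beyond that of an activated alkene. It thought the two fluorine atoms would draw down the alkyne orbitals and leave C4 somewhat more electrophilic, though it was probably mistaken to single out C4, since such a ring usually makes the terminal carbon C2 the electrophilic end. It expected that supposed effect on C4 to help the attack of the nitrone carbon a little. From there it guessed one figure for the barrier above the complex of the two partners.

For the geometry the forecaster pictured the two new bonds forming at once but unequally. It reasoned that the open carbon end of the nitrone would carry C1-C4 further than O9-C2. It expected C1-C4 to be the shorter of the two at the saddle point, and it expected O9-C2 to trail with a longer distance. It expected the saddle point to sit central on the path.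

Now we open the calculation and go through it one question at a time. The saddle point carries a single imaginary frequency of 399i cm-1, and the path has a single stage.

How long are the two new contacts at that point? The optimised structure has a C1-C4 distance of 2.28 Å at the transition state. The forecast of 2.20 Å for C1-C4 is 0.08 Å shorter than the calculated value and counts as a hit. The oxygen contact stands at an O9-C2 distance of 2.03 Å. The forecast of 2.40 Å for O9-C2 is 0.37 Å longer than the calculated value. The guess that C1-C4 would be the shorter of the two contacts does not hold. For scale, the finished ring has a C1-C4 distance of 1.51 Å at the product end of the path and an O9-C2 distance of 1.35 Å.

Distances alone give us no proper measure of progress, so we write the definition on the board: charges are IAO charges and bond orders are Wiberg bond orders in the IAO basis, at B3LYP-D3(BJ)/def2-SVP. The saddle point has a bond order of 0.29 for C1-C4 at the transition state and a bond order of 0.35 for O9-C2. Among the bonds the atoms already own, we read a bond order of 1.41 for C1-N6, a bond order of 2.45 for C4-C2 and a bond order of 1.20 for N6-O9. Setting the new bonds against their final values, C1-C4 has made 28% of its change in bond order, and O9-C2 has made 32% of its change in bond order. The two forming bonds have made 30% of their change in bond order on average, and O9-C2 and C1-C4 are about equally far along at the transition state.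

And where on the path does the saddle point sit? The blind forecast that the transition state would be central does not hold: the saddle point is early.

Which way does the charge run? The frontier orbitals come up here: the gap from the HOMO of partner A to the LUMO of partner B at B3LYP-D3(BJ)/def2-SVP, 4.6 eV, is smaller than the gap from the HOMO of partner B to the LUMO of partner A at B3LYP-D3(BJ)/def2-SVP, 5.4 eV. At the saddle point partner A has given up 0.07 e of charge at the transition state, and partner B has taken up 0.07 e of charge at the transition state.

Energies now enter the discussion, and we fix the convention once: energies are given in enthalpy at ωB97M-V/def2-TZVP//B3LYP-D3(BJ)/def2-SVP in the gas phase and a barrier is counted from the complex of the two partners, unless something else is named. For the whole step the calculation has a reaction energy of -44.6 kcal/mol at ωB97M-V/def2-TZVP//B3LYP-D3(BJ)/def2-SVP in the gas phase, in enthalpy, between the minima at the two ends of the path.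

Next we ask what each partner pays for its new shape: the electronic distortion energy of partner A at B3LYP-D3(BJ)/def2-SVP in the gas phase, 9.1 kcal/mol, and that of partner B, 9.3 kcal/mol, are about the same. Against that cost stands an electronic interaction energy of -13.3 kcal/mol between the two distorted partners at the transition state at B3LYP-D3(BJ)/def2-SVP in the gas phase. On the board the balance runs like this: the 9.1 kcal/mol of electronic energy to distort partner A, the 9.3 kcal/mol of electronic energy to distort partner B and the electronic interaction energy of -13.3 kcal/mol between them add up to the barrier of 5.1 kcal/mol in electronic energy above the separated molecules at B3LYP-D3(BJ)/def2-SVP in the gas phase.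

How high is the climb from the complex? The figure we came for is a barrier of 16.5 kcal/mol at ωB97M-V/def2-TZVP//B3LYP-D3(BJ)/def2-SVP in the gas phase, in enthalpy, above the complex of the two partners. The blind forecast of 14.0 kcal/mol for the barrier in enthalpy above the complex of the two partners at ωB97M-V/def2-TZVP//B3LYP-D3(BJ)/def2-SVP in the gas phase lies 2.5 kcal/mol under the calculated value.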